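The forecaster thought first of a chain that would fold back on itself. We have `C=[N:8][C-:9]=[N+:3]=[CH:5][N:2]=[CH2:4]` on the board, and the ring that comes out of it is `C=[N:8][C:9]1=[N:3][CH:5]=[N:2][CH2:4]1`. Let us walk along the chain as drawn. C9 carries the formal negative charge and N3, next to it, the formal positive one. Then come C5, N2 and the methylene end C4. On the other side of C9 hangs N8 with its own methylene group, and that arm stays outside the ring. One bond has to be made, C4-C9, which forms between the two ends of the five-atom stretch, and no bond breaks. The product as drawn carries no formal charges.

How did the forecaster go from there to numbers? It reasoned that C9 would act as the nucleophilic end of the chain. It thought that C4 would take the attack because the nitrogen next to it could accept the electron pair pushed toward it. The forecaster judged the two ends to be electronically complementary, and it expected them to come within reach of each other without much cost. It thought that the imine arm on C9 might hold some of the negative charge, and that this would slow the closure only marginally. The forecaster assumed a strong pull toward a closed and neutral heterocycle, so that the closure should release a good deal of energy. From this the forecaster concluded that the transition state should come early, with the new bond still long. It expected a barrier on the easy side.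

Now we turn to the calculation, and we begin with geometry. At the saddle point the reacting atoms form a ring of five atoms, and the optimised structure there has a single imaginary frequency of 284i cm-1. The two carbon ends stand at a C4-C9 distance of 2.39 Å at the transition state, against a C4-C9 distance of 1.51 Å at the product end of the path. On this distance, the blind forecast of 2.15 Å for C4-C9 at the transition state is 0.24 Å shorter than the calculated value.

Next we ask how far the electrons have moved along the chain. A word on bookkeeping: bond orders are Wiberg bond orders in the IAO basis and charges are IAO charges, at B3LYP-D3(BJ)/def2-SVP. For the new bond we find C4-C9 with a bond order of 0.24 at the transition state, and C4-C9 has made 19% of its change in bond order. Around the chain the calculation shows C4-N2 with a bond order of 1.61, C5-N2 with a bond order of 1.38 and C5-N3 with a bond order of 1.45. The arm outside the ring has C9-N8 with a bond order of 1.73. As for the course of the path, the path has a single stage. Where the saddle point lies along it is the next question: the blind forecast that the transition state would be early holds: this is an early transition state.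

That leaves the energies. For these, energies are given in electronic energy at M06-2X/def2-TZVP//B3LYP-D3(BJ)/def2-SVP in the gas phase, unless something else is named, and a barrier is counted from the minimum at the reactant end of the path. From open chain to ring we get a -50.0 kcal/mol reaction energy in electronic energy between the minima at the two ends of the path at M06-2X/def2-TZVP//B3LYP-D3(BJ)/def2-SVP in the gas phase. The climb to the saddle point is a barrier in electronic energy above the minimum at the reactant end of the path at M06-2X/def2-TZVP//B3LYP-D3(BJ)/def2-SVP in the gas phase that comes to 2.2 kcal/mol. Set against that number, the blind forecast of 11.0 kcal/mol for the barrier in electronic energy above the minimum at the reactant end of the path at M06-2X/def2-TZVP//B3LYP-D3(BJ)/def2-SVP in the gas phase lies 8.8 kcal/mol over the calculated value.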